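`CC[N+:5](=[CH2:4])[O-:8].C/[CH:6]=[CH:9]/C(F)(F)F>>CC[N:5]1[CH2:4][C@H:9](C(F)(F)F)[C@@H:6](C)[O:8]1`

`CC[N+:5](=[CH2:4])[O-:8].CO/[CH:9]=[CH:6]/C>>CC[N:5]1[CH2:4][C@H:9](OC)[C@@H:6](C)[O:8]1`

Each of the two reactions drawn here, read from left to right, is a 1,3-dipolar cycloaddition of a nitrone to an alkene.

One swap separates the two: the group on C9 is trifluoromethyl in the trifluoromethyl member and methoxy, bound through its oxygen, in the methoxy member. Everything else drawn is shared. The nitrone is the same molecule in both: methylene carbon C4 is double-bonded to N5, and N5 also holds an ethyl group and O8, with a formal plus on N5 and a formal minus on O8. The alkene partner has the double bond C9-C6, with a methyl group on C6 and one hydrogen on each of the two alkene carbons. The changed group sits directly on a reacting atom: C9 takes one of the new bonds. In both members two bonds form, C4-C9 and O8-C6. No bond breaks as drawn: C4-N5 drops to a single bond and C9-C6 drops to a single bond. N5 and O8 stay bonded, so the ring closes through C4, C9, C6, O8 and N5. The products are saturated five-membered rings with no formal charges, the ethyl group on N5, the methyl group on C6, and on C9 the trifluoromethyl group in one product and the methoxy group in the other.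

Either member's barrier starts from the separated molecules; both kinds of energy are computed on one set of geometries, optimised at B3LYP-D3(BJ)/def2-SVP, with the harmonic frequencies from there; two barriers that lie 1.0 kcal/mol or less apart count as too close to call; the level and the medium stay the same throughout: B3LYP-D3(BJ)/def2-SVP, in the gas phase; a free energy here means 298.15 K and an ideal gas at 1 atm for every molecule; from two separated molecules a barrier in free energy also counts the free motion that is lost when the two move as one at the saddle point, which the electronic energy leaves out. Each member's transition state is the endo one; the exo paths are not compared here. Endo and exo go by the alkene's methyl group here, and not by its trifluoromethyl or ether group. In electronic energy, the trifluoromethyl member has a barrier of 5.7 kcal/mol and the methoxy member one of 15.4 kcal/mol, a gap of 9.7 kcal/mol with the trifluoromethyl member as the lower. The trifluoromethyl member's barrier stands at 20.5 kcal/mol and the methoxy member's at 29.1 kcal/mol in free energy; the gap is 8.6 kcal/mol, and the lower barrier is the trifluoromethyl member's. The trifluoromethyl member's barrier moves by +14.8 kcal/mol from electronic energy to free energy, the methoxy member's by +13.7 kcal/mol; taken as the methoxy member's barrier less the trifluoromethyl member's, the gap is +9.7 kcal/mol in electronic energy and +8.6 kcal/mol in free energy, a move of 1.1 kcal/mol. With 211 pairs of 286 reactions of this class counted, barriers move by 14.6 kcal/mol in the median, gaps by 0.5 kcal/mol, each taken without its sign; in eight of ten pairs the gap moves by 0.8 kcal/mol at most; counted over the 136 pairs whose gap is called in electronic energy: the same order in free energy in 116, the other order in none, too close to call in 20; this pair is one of those counted. When a further pair of the class is taken up, what the gap is in electronic energy serves as the estimate in free energy, and eight of ten stay within 0.8 kcal/mol of that; the barriers themselves move at least twice as far: 14.6 kcal/mol in the median against 0.5 kcal/mol; these numbers leave aside how near the harmonic treatment comes to the truth. Here the gap moves by 1.1 kcal/mol, which is beyond the allowance of 0.8 kcal/mol; the order of the two holds, with the trifluoromethyl member the lower in electronic energy as in free energy.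

How often such an estimate holds was counted on some computed cases of the class; for further cases it may hold less often.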